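The groups at the reacting atoms can be read directly off the reaction as drawn: `N#Cc1ccc(-c2cc[c:2]([N+:9]#[C-:8])cc2)cc1>>N#Cc1ccc(-c2cc[c:2]([C:8]#[N:9])cc2)cc1`. The reactant, `N#Cc1ccc(-c2cc[c:2]([N+:9]#[C-:8])cc2)cc1`, carries an isocyanide group on ring carbon C2, and the product, `N#Cc1ccc(-c2cc[c:2]([C:8]#[N:9])cc2)cc1`, carries a cyano group on that same carbon. As drawn, from left to right, this step is a rearrangement of an isocyanide to a nitrile.

Three labelled atoms take part in the change: C2, N9 and C8. In the reactant, C2 is a carbon of a benzene ring, and each of its two ring neighbours bears a hydrogen. N9 stands directly on C2 and carries a formal positive charge. C8 is the terminal atom, bound to N9 alone, and carries a formal negative charge. A triple bond joins N9 and C8. In the product, C8 stands directly on C2 and N9 is the terminal atom. A triple bond joins the same two atoms again, and neither of them carries a formal charge.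

The rest of the molecule is drawn alike on both sides. The ring carbon para to C2 is joined by a single bond to a second benzene ring, and that ring bears a cyano group para to the link between the rings. Each ring has two substituents and four hydrogens. The reactant therefore has an isocyanide group at one end and a cyano group at the other, whereas the product has a cyano group at each end. Both sides contain the same atoms, so reactant and product are isomers.

Two bonds change in this step: C2-C8 forms and C2-N9 breaks. The ring bonds and the single bond between the rings stand on neither list of changes. The two drawings give the end points of the step and leave the path between them open. That path was followed from the saddle point down to both ends. How far have C2-C8 and C2-N9 come at the saddle point?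

A bond's progress is the share made of its change in Wiberg bond order from end to end of the path; the energies, electronic, in the gas phase, at B3LYP-D3(BJ)/def2-SVP, count from the minimum at the reactant end of the path. The barrier comes to 42.1 kcal/mol, the reaction energy to -19.2 kcal/mol. The saddle point in numbers: C2-C8 1.63 Å (bond order 0.69) and C2-N9 1.78 Å (bond order 0.45). The 195 steps of its class, computed alike, have a median of 61% for how far the two forming and breaking bonds have come at the saddle point, and eight of ten lie between 53% and 62%; here it is 61% on the mean: this step lies at that median. Beside two other classes computed alike, from the most downhill on, each with its median reaction energy and the median of how far the bonds have come at its saddle points: 65 steps of the kind a loss of carbon dioxide from a dioxazolone to an isocyanate (the Lossen type): -46.0 kcal/mol, 45%; this step's own class, 195 steps: -19.3 kcal/mol, 61%; 210 steps of the kind an electrocyclic ring opening of a cyclobutene: -9.5 kcal/mol, 45%. Eight of ten or more of the steps of this step's class keep within 8 points of its median; allow for as much on a next step of the class.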